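In the reaction `CC(C)c1cc[n:7]cc1.C[C:9](=[O:4])[O:2][OH:3]>>CC(C)c1cc[n+:7]([O-:3])cc1.C[C:9]([OH:4])=[O:2]`, the bonds that have to be made are N7-O3 and H3-O4, and the bonds that have to be broken are O3-H3 and O3-O2. As drawn, from left to right, this step is an oxidation of a pyridine at nitrogen to its N-oxide by a peracid. The left side holds two molecules. The pyridine `CC(C)c1cc[n:7]cc1` is a six-membered ring with one ring nitrogen and an isopropyl group on the ring carbon opposite that nitrogen. This nitrogen is N7, with two ring carbons as its neighbours and no third substituent. The peracid `C[C:9](=[O:4])[O:2][OH:3]` is peracetic acid: C9 carries a methyl group, a double bond to O4 and a single bond to O2, and the chain runs on from O2 through O3 to H3. The right side holds the N-oxide `CC(C)c1cc[n+:7]([O-:3])cc1` and acetic acid `C[C:9](=[O:2])[OH:4]`. In the N-oxide, O3 is a terminal oxygen bonded to N7 alone; N7 bears a formal positive charge and O3 a formal negative charge, and the molecule as a whole is neutral. O3 passes from O2 to N7. H3 passes from O3 to O4, which in acetic acid is bonded to C9 and the former H3. At C9, O2-C9 rises to a double bond and C9-O4 drops to a single bond. A reaction energy is the difference between the separate, relaxed molecules of the two sides; the two levels differ in how the energy is computed, not in the structures: the geometries are those of B3LYP-D3(BJ)/def2-SVP; the energies are electronic, in the gas phase. This step's reaction energy is -25.4 kcal/mol at B3LYP-D3(BJ)/def2-SVP and -21.2 kcal/mol at ωB97M-V/def2-TZVP: the reaction energy shifts by +4.2 kcal/mol. Over 58 counted steps of this class, the shift has a median of +4.1 kcal/mol, eight of ten from +3.8 kcal/mol to +5.0 kcal/mol; among those counted, this step lies inside that span. On a further step of the class, add 4.1 kcal/mol to its reaction energy at B3LYP-D3(BJ)/def2-SVP to estimate the one at ωB97M-V/def2-TZVP, with a margin of 0.9 kcal/mol (how far that span reaches from its median); it is the shift's spread that the margin measures: how near either level comes to the true value is another matter. Applied to this step, the rule turns -25.4 kcal/mol into -21.3 kcal/mol (plus 4.1 kcal/mol), where ωB97M-V/def2-TZVP gives -21.2 kcal/mol; the two values lie 0.1 kcal/mol apart, inside the margin.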